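`C[C@@:2]1([CH:7]=O)[CH:3]=[CH:5][CH:1]=[C:6]1Cl>>C[C:2]1=[C:6](Cl)[CH:1]=[CH:5][C@H:3]1[CH:7]=O`

`C[C@:2]1([CH:7]=O)[CH:3]=[CH:5][CH:1]=[C:6]1c1cccnc1>>C[C:2]1=[C:6](c2cccnc2)[CH:1]=[CH:5][C@@H:3]1[CH:7]=O`

Each of the two reactions drawn here, read from left to right, is a [1,5]-sigmatropic shift of an acyl group around a cyclopentadiene ring.

What stays the same in both: a five-membered carbon ring, running C2, C3, C5, C1, C6 and back to C2, with C2 as its one saturated atom. C2 carries a methyl group and a formyl group, and C7 is the formyl carbon. The ring double bonds lie between C3 and C5 and between C1 and C6. The bond changes are also shared. C7-C3 forms and C7-C2 breaks, so the formyl group ends up on C3, the ring neighbour of C2. In the ring, C2-C6 rises to a double bond and C5-C1 rises to a double bond; C3-C5 drops to a single bond and C1-C6 drops to a single bond.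

One group differs, and it sits on C6: a chlorine atom in the chloro member, a 3-pyridyl group in the 3-pyridyl member. Note the position: C6 is bonded directly to C2, the atom that gives up the formyl group, and it is two bonds from C3. So the group sits next to a reacting atom, on an atom that itself gains and loses no neighbour.

Each product is again a cyclopentadiene, now with C3 as the saturated atom, carrying a hydrogen and the formyl group. C2 keeps its methyl group, and C6 keeps its chlorine atom or 3-pyridyl group.

No structure is optimised anew for either level: the geometries are those of B3LYP-D3(BJ)/def2-SVP; a barrier means, for both members, the height above the reactant at its lowest located minimum; gaps of 1.0 kcal/mol or less are left uncalled; all barriers here are electronic energies in the gas phase.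

At B3LYP-D3(BJ)/def2-SVP the calculation gives 14.0 kcal/mol for the chloro member and 15.4 kcal/mol for the 3-pyridyl member: the chloro member has the lower barrier, by 1.4 kcal/mol.

The barriers at B3LYP-D3(BJ)/def2-TZVP are 13.8 kcal/mol for the chloro member and 15.0 kcal/mol for the 3-pyridyl member: the two lie 1.2 kcal/mol apart, and the chloro member has the lower barrier.

The barriers move by -0.2 kcal/mol for the chloro member and by -0.4 kcal/mol for the 3-pyridyl member between B3LYP-D3(BJ)/def2-SVP and B3LYP-D3(BJ)/def2-TZVP: the gap (the 3-pyridyl member's barrier less the chloro member's) goes from +1.4 kcal/mol to +1.2 kcal/mol and so moves by 0.2 kcal/mol.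

Taking the counted pairs of the class together, 155 pairs of 129 reactions, by size, the median move is 0.4 kcal/mol for a barrier and 0.2 kcal/mol for a gap, and eight gaps of ten move by 0.5 kcal/mol or less; the order that is called at B3LYP-D3(BJ)/def2-SVP, in 65 pairs, stands at B3LYP-D3(BJ)/def2-TZVP in 61, is turned round in none and is too close to call in 4; the count takes in this pair too.

When a further pair of the class is taken up, the gap at B3LYP-D3(BJ)/def2-SVP carries over to B3LYP-D3(BJ)/def2-TZVP as it is, within 0.5 kcal/mol in eight cases of ten; a barrier by itself moves by 0.4 kcal/mol in the median, at least twice as far as a gap (0.2 kcal/mol); these numbers are on the change of level alone, not on how true either level is.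

Here the gap moves by 0.2 kcal/mol, which is within the allowance of 0.5 kcal/mol; the pair's order holds: the chloro member has the lower barrier at B3LYP-D3(BJ)/def2-SVP and at B3LYP-D3(BJ)/def2-TZVP.

How often such an estimate holds was counted on some computed cases of the class; for further cases it may hold less often.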